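Across the reaction `CCC/[C:7](C)=[S+:5]/[O-:3].C[C:9]#[C:1]C=O>>CCC[C@@:7]1(C)[S:5][O:3][C:9](C)=[C:1]1C=O`, the bonds to be made are C7-C1 and O3-C9, and no bond is drawn as broken outright. The step drawn here, read from left to right, is a 1,3-dipolar cycloaddition of a sulfine (a thiocarbonyl oxide) to an alkyne.

The sulfine is `CCC/[C:7](C)=[S+:5]/[O-:3]`. Its three-atom unit runs C7, S5, O3: C7 is double-bonded to S5, S5 carries a formal positive charge, and O3, singly bonded to S5, carries a formal negative charge. The two further groups on C7 are a methyl group and an unbranched propyl group. Neither S5 nor O3 bears any further substituent. The alkyne is `C[C:9]#[C:1]C=O`, an alkynyl aldehyde, with C1 and C9 joined by a triple bond. C9 bears a methyl group and C1 bears an aldehyde group, so the two ends of the triple bond carry different substituents. The drawn reaction joins C7 to C1 and O3 to C9: the carbon end of the sulfine meets the alkyne carbon bearing the aldehyde group, and the oxygen end meets the alkyne carbon bearing the methyl group. C7-S5 drops to a single bond. C1-C9, a triple bond in the alkyne, is drawn as a double bond in the product. S5-O3 is drawn as a single bond on both sides of the arrow. At the saddle point the reacting atoms C7, S5, O3, C9 and C1 form a ring of five atoms.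

The product `CCC[C@@:7]1(C)[S:5][O:3][C:9](C)=[C:1]1C=O` holds a new five-membered ring, closed by C7-C1 and O3-C9, and S5 and O3 carry no formal charge in it. C7 is now a stereocentre bearing the propyl group, the methyl group, S5 and C1.

B3LYP-D3(BJ)/def2-SVP, gas phase, for energies, geometries and harmonic frequencies alike; in this class two molecules meet at the saddle point, and both barriers count from the separated molecules. Added here is the change in zero-point energy, the energy that a molecule's vibrations keep even at absolute zero. The barrier goes from 6.2 kcal/mol in electronic energy to 7.4 kcal/mol with zero-point energy: by +1.2 kcal/mol. In the 615 reactions counted for this class the median correction is +1.0 kcal/mol, four in five from +0.7 kcal/mol to +1.3 kcal/mol. Among these reactions a correction of +1.0 kcal/mol brought the electronic barrier to the one with zero-point energy, within a margin of 0.3 kcal/mol, in at least four cases in five. 6.2 kcal/mol plus 1.0 kcal/mol makes 7.2 kcal/mol; computed: 7.4 kcal/mol; the gap, 0.2 kcal/mol, lies inside the margin. The def2-SVP basis is too small for the bonds of oxidised sulfur. This step's electronic barrier is better taken from ωB97M-V/def2-TZVP, which on the same geometries gives 17.8 kcal/mol.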